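Student: What changes, atom by atom, in the step `C[C:3](=[O:2])/[CH:1]=[C:9](/c1cccnc1)[CH3:5]>>C/[C:3]([OH:2])=[CH:1]/[C:9](c1cccnc1)=[CH2:5]`?

Tutor: Begin with the groups that the drawing places on the reacting atoms. The reactant is a ketone: C3 carries a methyl group and the carbonyl oxygen O2, and it is bonded to C1. C1 bears one hydrogen and is joined by a double bond to C9. C9 carries a pyridine ring, bonded through the ring carbon beta to the ring nitrogen, and the methyl carbon C5, whose three hydrogens include H5. Read along the chain, the atoms run O2, C3, C1, C9, C5, with H5 on C5. As drawn, from left to right, this step is a [1,5] sigmatropic shift of hydrogen from a methyl group, cis to the carbonyl group, to the oxygen of an enone or enal, giving a dienol. H5 passes from C5 to O2: H5-C5 breaks and H5-O2 forms. The remaining changes lie along that chain. C5-C9 rises to a double bond, which makes C5 a methylene end. C9-C1 drops to a single bond. C1-C3 rises to a double bond. C3-O2 drops to a single bond, and O2 becomes the hydroxyl oxygen on C3.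

A barrier is counted from the reactant at its lowest located minimum; the barriers told here are electronic energies, all at B3LYP-D3(BJ)/def2-SVP; the geometries are those optimised in the gas phase, and a solvent model enters by single-point energies on them. This step's barrier stands at 26.3 kcal/mol in the gas phase and at 27.7 kcal/mol in a conductor-like polarizable continuum model of acetonitrile: a change of +1.4 kcal/mol. Across the 169 steps counted in this class, the same change of medium shifts the barrier by +1.1 kcal/mol in the median, and by +0.7 kcal/mol to +1.5 kcal/mol in eight of ten; this step belongs to those counted and lies within that span. Turning to a further step of this class, the class's rule gives that step's barrier in the conductor-like model of acetonitrile as the one in the gas phase plus 1.1 kcal/mol; the margin on that is 0.4 kcal/mol, the span's greatest distance from the median; the margin is as wide as the shift scatters in the class and says nothing of a model's accuracy. On the present step 26.3 kcal/mol plus 1.1 kcal/mol comes out at 27.4 kcal/mol, while the conductor-like model of acetonitrile gives 27.7 kcal/mol, and that leaves 0.3 kcal/mol, inside the margin; the barrier in the gas phase, left as it is, lies 1.4 kcal/mol from the value computed in the conductor-like model of acetonitrile.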